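`Clc1cccc([C@@H:5]2[CH:6]=[CH:2][CH2:7]2)c1`

Groups on the reacting atoms, read off the drawing: the reactant is a cyclobutene with a meta-chlorophenyl ring on C5. C5 is a saturated ring carbon and holds that aryl group, one hydrogen, and ring bonds to C6 and C7; it is also the one stereocentre in the molecule, drawn with a defined configuration. Next to it sits C6, an alkene carbon with one hydrogen, double-bonded to C2, which also has one hydrogen. C7 is the ring's methylene, bonded to C2 and C5, with two hydrogens. The chlorine stands on the aryl ring, meta to the carbon attached to C5, and is on none of the reacting atoms. As drawn: `Clc1cccc([C@@H:5]2[CH:6]=[CH:2][CH2:7]2)c1>>Clc1cccc(/[CH:5]=[CH:6]\[CH:2]=[CH2:7])c1`.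

As drawn, from left to right, this step is an electrocyclic ring opening of a cyclobutene.

All four ring carbons are reacting atoms, and the aryl group stays on C5. C5-C7 breaks, and it is the one bond that breaks. No new connection between atoms forms: the four carbons stay linked as a chain in the order C5, C6, C2, C7. Every hydrogen stays on its carbon, so reactant and product are isomers. C5-C6 rises to a double bond. C2-C7 rises to a double bond. C6-C2 drops to a single bond. What is new in the product is a diene: C5 is now an alkene carbon bearing the aryl group and one hydrogen, so the stereocentre is gone, and C7 is a terminal methylene. The new C5-C6 double bond is drawn cis, with the aryl group on C5 and the vinyl end on C6 on the same side of it.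

Electronic energies in the gas phase, barriers from the reactant at its lowest located minimum; both levels on geometries from B3LYP-D3(BJ)/def2-SVP. At M06-2X/def2-TZVP this step's barrier is 39.0 kcal/mol, at ωB97M-V/def2-TZVP 39.6 kcal/mol: a move by +0.6 kcal/mol. Over 208 steps of the class, computed alike, that change has a median of +0.3 kcal/mol; its middle eight tenths run from 0.0 kcal/mol to +0.9 kcal/mol: this step lies inside that span. Between M06-2X/def2-TZVP and ωB97M-V/def2-TZVP the class's median move is small, +0.3 kcal/mol: on a next step of this class computed alike it is the allowance that counts: 0.6 kcal/mol around the barrier at M06-2X/def2-TZVP with the median added, as in eight of ten or more of these steps. For this step the sum is 39.3 kcal/mol and the barrier at ωB97M-V/def2-TZVP 39.6 kcal/mol: 0.3 kcal/mol apart, within the allowance.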